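Start with what the drawing of `C[C@@:8]1(C(F)(F)F)[CH2:6][C:1](=O)[O:7]1` shows. A four-membered ring holds C8, C6, C1 and O7. C8 carries a methyl group and a trifluoromethyl group, C6 is a methylene carbon, and C1 is a carbonyl carbon bonded to O7. The step is `C[C@@:8]1(C(F)(F)F)[CH2:6][C:1](=O)[O:7]1>>C[C:8](C(F)(F)F)=[CH2:6].O=[C:1]=[O:7]`. Two bonds break, C6-C1 and C8-O7, while C6-C8 and O7-C1 each rise to a double bond. The ring is gone, and `C=C(C)C(F)(F)F` and `O=C=O` are left.

What has to be known before any number can be trusted as a number for this step? First, where the geometries come from. The saddle point and the minima on both sides were optimised at B3LYP-D3(BJ)/def2-SVP, and each of the other levels is a single point on those geometries. Two questions are then open. How high is the barrier at each level? And how far does each level stand from the geometry's own?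

The level is B3LYP-D3(BJ)/def2-SVP in the gas phase and the energies are given in electronic energy, unless something else is named; a barrier is counted from the reactant at its lowest located minimum. The calculation starts from a barrier in electronic energy above the reactant at its lowest located minimum at B3LYP-D3(BJ)/def2-SVP in the gas phase that comes to 40.0 kcal/mol. The dispersion term is the first thing to remove, and that leaves a barrier in electronic energy above the reactant at its lowest located minimum at B3LYP/def2-SVP//B3LYP-D3(BJ)/def2-SVP in the gas phase that comes to 40.6 kcal/mol. A change of basis set brings a barrier in electronic energy above the reactant at its lowest located minimum at B3LYP-D3(BJ)/6-31G(d)//B3LYP-D3(BJ)/def2-SVP in the gas phase that comes to 39.7 kcal/mol. Two levels with other functionals remain to be checked. One of them yields a barrier in electronic energy above the reactant at its lowest located minimum at ωB97M-V/def2-TZVP//B3LYP-D3(BJ)/def2-SVP in the gas phase that comes to 45.3 kcal/mol. The other yields a barrier in electronic energy above the reactant at its lowest located minimum at ωB97X-D/def2-TZVP//B3LYP-D3(BJ)/def2-SVP in the gas phase that comes to 44.8 kcal/mol.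

What of the step as a whole, from the reactant to the two separate products? The geometry's own level has a reaction energy of -8.8 kcal/mol in electronic energy between the separate, relaxed molecules of the two sides at B3LYP-D3(BJ)/def2-SVP in the gas phase. Next comes a reaction energy of -12.7 kcal/mol in electronic energy between the separate, relaxed molecules of the two sides at B3LYP/def2-SVP//B3LYP-D3(BJ)/def2-SVP in the gas phase. The change of basis set yields a reaction energy of -6.9 kcal/mol in electronic energy between the separate, relaxed molecules of the two sides at B3LYP-D3(BJ)/6-31G(d)//B3LYP-D3(BJ)/def2-SVP in the gas phase. The last two entries are a reaction energy of -8.2 kcal/mol in electronic energy between the separate, relaxed molecules of the two sides at ωB97M-V/def2-TZVP//B3LYP-D3(BJ)/def2-SVP in the gas phase and a reaction energy of -10.4 kcal/mol in electronic energy between the separate, relaxed molecules of the two sides at ωB97X-D/def2-TZVP//B3LYP-D3(BJ)/def2-SVP in the gas phase.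

That leaves the second question, and a sceptic wants each distance for the barrier stated on its own. For the dispersion term, at B3LYP-D3(BJ)/def2-SVP, in electronic energy, the D3(BJ) dispersion term moves the barrier, counted from the reactant at its lowest located minimum, by 0.6 kcal/mol, which counts as about the same. For the basis set, set against B3LYP-D3(BJ)/def2-SVP, B3LYP-D3(BJ)/6-31G(d)//B3LYP-D3(BJ)/def2-SVP moves the barrier, counted from the reactant at its lowest located minimum, by 0.3 kcal/mol, which counts as about the same, both in electronic energy in the gas phase. Set against B3LYP-D3(BJ)/def2-SVP, ωB97M-V/def2-TZVP//B3LYP-D3(BJ)/def2-SVP raises the barrier, counted from the reactant at its lowest located minimum, by 5.3 kcal/mol, both in electronic energy in the gas phase. Set against B3LYP-D3(BJ)/def2-SVP, ωB97X-D/def2-TZVP//B3LYP-D3(BJ)/def2-SVP raises the barrier, counted from the reactant at its lowest located minimum, by 4.8 kcal/mol, both in electronic energy in the gas phase.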